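`CC(C)(Cl)[CH:5]=[O+:4][BH3-:9]`

Trust nothing that cannot be read off the drawing, so begin there. C5 carries one hydrogen and is joined to a carbon bearing a chlorine atom and two methyl groups. O4 is double-bonded to C5 and single-bonded to B9, with a formal positive charge on O4 and a formal negative charge on B9. B9 carries three hydrogens, and H9 is one of them. The oxygen O4 stands between C5 and B9, so the chain runs from the chlorine-bearing carbon through C5 and O4 to B9. The reaction as drawn is `CC(C)(Cl)[CH:5]=[O+:4][BH3-:9]>>CC(C)(Cl)[CH2:5][O:4][BH2:9]`. As drawn, from left to right, this step is a hydride shift from boron to carbon in the Lewis adduct of a borane and a carbonyl compound.

The drawing settles some things. H9-C5 forms and B9-H9 breaks. C5-O4 drops to a single bond. On the right-hand side C5 carries two hydrogens, B9 carries two hydrogens, and the formal charges on O4 and B9 are gone. The chlorine-bearing carbon and its two methyl groups are drawn alike on both sides. The drawing gives no barrier, no path and no length. The calculation has to supply them.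

Energies are given in electronic energy at B3LYP-D3(BJ)/def2-SVP in the gas phase, unless something else is named, and a barrier is counted from the minimum at the reactant end of the path. By bond order is meant the Wiberg bond order in the IAO basis.

Where on the path does the transition state lie? The transition state lies at 1% of the stretch of the path in which the bonds change. How far have the bond changes come at the transition state? Judged by how far the bond changes have come at the transition state, 6% on average (under 40% early, over 60% late), the transition state is early; the per cent of the stretch says where it lies on the way, which is another measure. Now to H9 itself: how long are H9-C5 and B9-H9, and what is the energy? 1% into the stretch of the path in which the bonds change, the electronic energy at B3LYP-D3(BJ)/def2-SVP in the gas phase stands at 14.4 kcal/mol above the minimum at the reactant end of the path; H9-C5 is 2.11 Å long (bond order 0.06), B9-H9 is 1.24 Å long (0.88).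

How high is the barrier that H9 must pass on its way from B9 to C5? The climb comes out as a barrier in electronic energy above the minimum at the reactant end of the path at B3LYP-D3(BJ)/def2-SVP in the gas phase that comes to 14.4 kcal/mol. Beside it stands a barrier in electronic energy above the minimum at the reactant end of the path at ωB97M-V/def2-TZVP//B3LYP-D3(BJ)/def2-SVP in the gas phase that comes to 12.7 kcal/mol. Along the path the bonds change in one stage.

Attention moves to C5, the atom that receives H9. Then what has become of B9-H9 and H9-C5? 96% into the stretch of the path in which the bonds change, the electronic energy at B3LYP-D3(BJ)/def2-SVP in the gas phase stands at 14.1 kcal/mol below the minimum at the reactant end of the path; H9-C5 is 1.12 Å long (bond order 0.87), B9-H9 is 1.97 Å long (0.05). The point at 96% of that stretch is not the path's end: its energy stands 25.2 kcal/mol above the minimum at the product end of the path. The calculation gives a reaction energy in electronic energy between the minima at the two ends of the path at B3LYP-D3(BJ)/def2-SVP in the gas phase that comes to -39.3 kcal/mol.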